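`O=c1o[cH:4][cH:3][cH:5][cH:7]1.Cc1ccc([CH:1]=[CH2:2])cc1>>Cc1ccc([C@H:1]2[C@@H:7]3C(=O)O[C@@H:4]([CH:3]=[CH:5]3)[CH2:2]2)cc1`

`O=c1o[cH:4][cH:3][cH:5][cH:7]1.O=[N+]([O-])[CH:1]=[CH2:2]>>O=C1O[C@H:4]2[CH:3]=[CH:5][C@@H:7]1[C@H:1]([N+](=O)[O-])[CH2:2]2`

The two reactions drawn here belong to one class: read from left to right, each is a Diels-Alder reaction of a 2-pyrone with an alkene.

Same in both: the pyrone partner and the methylene end of the alkene. The pyrone is a six-membered ring with one ring oxygen and, bonded to it, a carbonyl carbon, which makes it a cyclic ester. Reading round the ring from that oxygen: C4, C3, C5, C7, then back to the carbonyl carbon. So C4 and C7 are the two ends of the diene stretch. In the alkene partner, C1 is double-bonded to C2, and C2 is a bare methylene end.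

Two bonds form in each reaction: C7-C1 and C4-C2. No bond breaks as drawn. C1-C2 drops to a single bond, C3-C4 and C7-C5 each drop to a single bond, and C5-C3 rises to a double bond.

The one group that changes sits on C1, an atom that gains a bond. In the 4-methylphenyl member, C1 carries a benzene ring with a methyl group opposite the point of attachment. In the nitro member, C1 carries a nitro group, joined through its nitrogen, which is drawn with a formal plus charge beside one oxygen with a formal minus charge.

Each product is a bicyclic ester with C4 and C7 as bridgeheads, joined by three two-atom bridges: the ring oxygen and carbonyl carbon; C3 and C5, now the alkene; and C2 and C1, with the group still on C1.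

The two barriers have the same kind of zero: the separated molecules; both media use one set of geometries, optimised in the gas phase; the kind of energy and the level stay the same throughout: electronic energy, at B3LYP-D3(BJ)/def2-SVP; two barriers that lie 1.0 kcal/mol or less apart count as too close to call.

The 4-methylphenyl member comes to a barrier of 13.3 kcal/mol in the gas phase, the nitro member to one of 11.4 kcal/mol, a gap of 1.9 kcal/mol with the nitro member as the lower.

In a conductor-like polarizable continuum model of acetonitrile, the 4-methylphenyl member has a barrier of 13.3 kcal/mol and the nitro member one of 12.1 kcal/mol: the two lie 1.2 kcal/mol apart, and the nitro member has the lower barrier.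

Going from the gas phase to the conductor-like model of acetonitrile, the barrier of the 4-methylphenyl member moves by 0.0 kcal/mol, that of the nitro member by +0.7 kcal/mol: the gap (the nitro member's barrier less the 4-methylphenyl member's) goes from -1.9 kcal/mol to -1.2 kcal/mol and so moves by 0.7 kcal/mol.

With 183 pairs of 132 reactions of this class counted, by size, the median move is 0.6 kcal/mol for a barrier and 0.6 kcal/mol for a gap, and eight gaps of ten move by 1.2 kcal/mol or less; the order that is called in the gas phase, in 132 pairs, stands in the conductor-like model of acetonitrile in 114, is turned round in none and is too close to call in 18; the count takes in this pair too.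

Where a further pair of the class comes in, what the gap is in the gas phase serves as the estimate in the conductor-like model of acetonitrile, and eight of ten stay within 1.2 kcal/mol of that; a single barrier moves no further here than a gap: 0.6 kcal/mol in the median against 0.6 kcal/mol; how true the continuum model is lies outside these numbers.

This pair's gap moves by 0.7 kcal/mol, within the allowance of 1.2 kcal/mol; the nitro member has the lower barrier in the gas phase and in the conductor-like model of acetonitrile alike: the order holds.

How often such an estimate holds was counted on some computed cases of the class; for further cases it may hold less often.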